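Start with what you can read off the drawing, the groups on and next to the reacting atoms: `C[CH:4]([C:5]#N)[C:8](O)(O)[OH:9]>>C[CH:4]=[C:8](O)O.N#[C:5][OH:9]`.

The steps of one class all share one pattern of changing bonds between the same elements; in this step a carbon-oxygen bond forms, a carbon-carbon bond breaks, a carbon-oxygen bond breaks and a carbon-carbon single bond becomes a double bond; the members are steps that start from one molecule, taken from two public data sets and computed anew. The sorting looks at the changing bonds and at which of them share an atom, at nothing beyond in the molecule; the members hold up to 10 non-hydrogen atoms.

What sits on the reacting atoms? C4 carries a methyl group, one hydrogen and the cyano group, whose carbon is C5. Its neighbour C8 carries three hydroxyl groups. Which of those takes part? The one labelled O9. You are looking at an open chain with no ring anywhere in the reactant, and C5 has its triple bond to nitrogen. Now take the changes one at a time, as the labels give them. The O9-C5 bond forms. The C4-C5 bond breaks. The C8-O9 bond breaks. How are the reacting atoms linked at the saddle point? They form a ring of four atoms, running C8, C4, C5, O9 and back to C8. And what is new in the products? One molecule gives two. In one of them, C8-C4 rises to a double bond, and C8 bears two hydroxyl groups. In the other, C5 bears the hydroxyl group of O9 alongside its triple bond to nitrogen.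

One level throughout, B3LYP-D3(BJ)/def2-SVP, gas phase, geometries and harmonic frequencies included; in this class one molecule passes through the saddle point; each barrier is taken from the minimum at the reactant end of the path. No vibration is ever at rest; what all of them keep at absolute zero is the zero-point energy, and its change enters the barrier. This step's barrier goes from 66.9 kcal/mol in electronic energy to 65.6 kcal/mol with zero-point energy: by -1.3 kcal/mol. In the 325 steps counted for this class the median correction is -3.1 kcal/mol, four in five from -4.3 kcal/mol to -2.0 kcal/mol; this step's correction lies over that range. For a further step of the class: its electronic barrier less 3.1 kcal/mol, margin 1.2 kcal/mol: enough in at least four of five counted steps. 66.9 kcal/mol less 3.1 kcal/mol leaves 63.8 kcal/mol; computed: 65.6 kcal/mol; the gap, 1.8 kcal/mol, lies outside the margin.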